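`O=c1o[cH:7][cH:1][cH:4][c:5]1C(F)(F)F.CC(C)(C)[C:8]#[CH:6]>>CC(C)(C)[C:8]1=[CH:6][C@H:7]2OC(=O)[C@:5]1(C(F)(F)F)[CH:4]=[CH:1]2`

`O=c1o[cH:7][cH:1][cH:4][c:5]1C(F)(F)F.c1ccc([C:8]#[CH:6])nc1>>O=C1O[C@@H:7]2[CH:1]=[CH:4][C@@:5]1(C(F)(F)F)[C:8](c1ccccn1)=[CH:6]2`

As drawn, from left to right, either reaction is a Diels-Alder reaction of a 2-pyrone with an alkyne.

A single group separates the two reactions: the alkyne carbon C8 bears a tert-butyl group in the tert-butyl member and a 2-pyridyl group in the 2-pyridyl member, the pyridine ring being joined to C8 through the ring carbon next to its nitrogen. That group stands directly on an atom that gains a bond. Everything else in the drawings is common to both. The pyrone is a six-membered ring holding one oxygen atom and a carbonyl group, with a trifluoromethyl group on the ring carbon beside the carbonyl. Read by labels, the ring oxygen is bonded to C7, the chain C7, C1, C4, C5 runs round the ring, and C5 is bonded to the carbonyl carbon. The alkyne is terminal: C6 carries a hydrogen atom. In both members two bonds form, C5-C8 and C7-C6, and no bond breaks. C8-C6 drops to a double bond. C4-C1 rises to a double bond, while C5-C4 and C1-C7 each drop to a single bond. The products are bridged bicycles with C5 and C7 as bridgeheads. Three bridges of two atoms each join them: C4 and C1, C8 and C6, and the carbonyl carbon with the ring oxygen.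

Electronic energy and the gas phase apply to every barrier here; each structure is the one optimised at B3LYP-D3(BJ)/def2-SVP, whatever the level of its energy; both members' barriers are counted from the separated molecules; a gap is called only where it is larger than 1.0 kcal/mol. For the tert-butyl member the barrier at B3LYP-D3(BJ)/def2-SVP is 18.9 kcal/mol, for the 2-pyridyl member it is 14.2 kcal/mol; the 2-pyridyl member's is the lower by 4.7 kcal/mol. The tert-butyl member's barrier stands at 24.0 kcal/mol and the 2-pyridyl member's at 18.8 kcal/mol at B3LYP-D3(BJ)/def2-TZVP; the gap is 5.2 kcal/mol, and the lower barrier is the 2-pyridyl member's. Going from B3LYP-D3(BJ)/def2-SVP to B3LYP-D3(BJ)/def2-TZVP, the barrier of the tert-butyl member moves by +5.1 kcal/mol, that of the 2-pyridyl member by +4.6 kcal/mol; the 2-pyridyl member's barrier less the tert-butyl member's makes a gap of -4.7 kcal/mol before the change and of -5.2 kcal/mol after, a move of 0.5 kcal/mol. Taking the counted pairs of the class together, 533 pairs of 315 reactions, a single barrier moves by a median of 3.7 kcal/mol, the gap of a pair by a median of 0.5 kcal/mol, signs left aside; eight of ten gaps stay within 1.0 kcal/mol; counted over the 344 pairs whose gap is called at B3LYP-D3(BJ)/def2-SVP: the same order at B3LYP-D3(BJ)/def2-TZVP in 296, the other order in none, too close to call in 48; this pair is among those counted. Where a further pair of the class comes in, carry the gap over from B3LYP-D3(BJ)/def2-SVP to B3LYP-D3(BJ)/def2-TZVP unchanged and allow 1.0 kcal/mol, which covers eight cases of ten; a barrier by itself moves by 3.7 kcal/mol in the median, at least twice as far as a gap (0.5 kcal/mol); what is counted is what the change of level does to a pair's gap, not the error of either level. Here the gap moves by 0.5 kcal/mol, which is within the allowance of 1.0 kcal/mol; the order of the two holds, with the 2-pyridyl member the lower at B3LYP-D3(BJ)/def2-SVP as at B3LYP-D3(BJ)/def2-TZVP.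

How often such an estimate holds was counted on some computed cases of the class; for further cases it may hold less often.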